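`Cl[C:9]1=[CH:3]C[CH:6]=[CH:1]1.COC(OC)/[CH:7]=[N:5]/C`

A chlorine sits on C9 of the five-membered ring of `Cl[C:9]1=[CH:3]C[CH:6]=[CH:1]1`, where C9 is double-bonded to C3 and a second double bond joins C1 to C6. A methylene group links C3 to C6. The partner `COC(OC)/[CH:7]=[N:5]/C` has a double bond between C7 and N5, with a dimethoxymethyl group on C7 and a methyl group on N5. The whole step is `Cl[C:9]1=[CH:3]C[CH:6]=[CH:1]1.COC(OC)/[CH:7]=[N:5]/C>>COC(OC)[C@H:7]1[C@H:3]2C[C@H:6]([CH:1]=[C:9]2Cl)[N:5]1C`. The step drawn here, read from left to right, is a hetero-Diels-Alder reaction of a diene with a heterodienophile. The new bonds C3-C7 and C6-N5 form. C3-C9, C1-C6 and C7-N5 each drop to a single bond, and C9-C1 rises to a double bond. In the exo transition state the reacting atoms form a ring of six atoms.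

The forecaster judged the chlorine unable to make the diene notably electron-rich. It thought that neither the methyl group nor the dimethoxymethyl group would set up a strong donor-acceptor match. The forecaster reasoned that a neutral imine would be a sluggish partner. The forecaster expected a barrier above that of a typical carbon dienophile with the same diene. Trading two pi bonds for two sigma bonds should release energy. The forecaster reasoned that the lost conjugation of the diene ring would offset part of that release.

Here the level is ωB97M-V/def2-TZVP//B3LYP-D3(BJ)/def2-SVP in the gas phase, energies are told in electronic energy and a barrier is measured from the separated molecules, save where something else is named. The calculation gives a barrier that comes to 22.5 kcal/mol in electronic energy above the separated molecules at ωB97M-V/def2-TZVP//B3LYP-D3(BJ)/def2-SVP in the gas phase. The blind forecast of 27.0 kcal/mol for the barrier in electronic energy above the separated molecules at ωB97M-V/def2-TZVP//B3LYP-D3(BJ)/def2-SVP in the gas phase was 4.5 kcal/mol too high.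

The same saddle point can be quoted in other kinds of energy. The ladder goes on with a barrier that comes to 24.7 kcal/mol in electronic energy with zero-point energy above the separated molecules at ωB97M-V/def2-TZVP//B3LYP-D3(BJ)/def2-SVP in the gas phase. Next comes a barrier that comes to 23.9 kcal/mol in enthalpy above the separated molecules at ωB97M-V/def2-TZVP//B3LYP-D3(BJ)/def2-SVP in the gas phase. The step to free energy yields a barrier that comes to 38.5 kcal/mol in free energy (harmonic, 1 atm) above the separated molecules at ωB97M-V/def2-TZVP//B3LYP-D3(BJ)/def2-SVP in the gas phase. A separate treatment of the low modes brings a barrier that comes to 39.3 kcal/mol in free energy (low modes after Grimme, 1 atm) above the separated molecules at ωB97M-V/def2-TZVP//B3LYP-D3(BJ)/def2-SVP in the gas phase. The standard state of a free energy for dissolved species is unit molar concentration, and it replaces a reference pressure. On that molar footing the saddle point stands at a barrier that comes to 36.6 kcal/mol in free energy (harmonic, 1 M) above the separated molecules at ωB97M-V/def2-TZVP//B3LYP-D3(BJ)/def2-SVP in the gas phase. The low-mode treatment then brings a barrier that comes to 37.4 kcal/mol in free energy (low modes after Grimme, 1 M) above the separated molecules at ωB97M-V/def2-TZVP//B3LYP-D3(BJ)/def2-SVP in the gas phase.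

The count can also start from the complex that the two partners form. From that zero the computed saddle point has a barrier that comes to 27.0 kcal/mol in electronic energy above the complex of the two partners at ωB97M-V/def2-TZVP//B3LYP-D3(BJ)/def2-SVP in the gas phase. The molar free energy has a barrier that comes to 31.7 kcal/mol in free energy (harmonic, 1 M) above the complex of the two partners at ωB97M-V/def2-TZVP//B3LYP-D3(BJ)/def2-SVP in the gas phase. Counted from the complex of the two partners the barrier in electronic energy at B3LYP-D3(BJ)/def2-SVP in the gas phase is 8.0 kcal/mol higher than counted from the separated molecules. One caution: in a basis of this size each partner borrows the other's basis functions once the two are close, which lowers the complex and the transition state by a few kcal/mol against the separated molecules (basis-set superposition).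

The step ends with a reaction energy that comes to -22.4 kcal/mol in electronic energy between the separate, relaxed molecules of the two sides at ωB97M-V/def2-TZVP//B3LYP-D3(BJ)/def2-SVP in the gas phase. The blind forecast of -18.0 kcal/mol for the reaction energy in electronic energy between the separate, relaxed molecules of the two sides at ωB97M-V/def2-TZVP//B3LYP-D3(BJ)/def2-SVP in the gas phase was 4.4 kcal/mol too high. The path has a reaction energy that comes to -16.0 kcal/mol in electronic energy between the minima at the two ends of the path at ωB97M-V/def2-TZVP//B3LYP-D3(BJ)/def2-SVP in the gas phase. The geometry level has a reaction energy that comes to -12.9 kcal/mol in electronic energy between the minima at the two ends of the path at B3LYP-D3(BJ)/def2-SVP in the gas phase.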